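How do two hydrogens get from the amine borane onto the carbonyl group, and what does the trip cost?

Let us start at the reactant end of the path and read the structures. One partner is `[BH3-][NH2+]c1ccccc1F`, the other is `COCC=O`, and the whole step with its named atoms is `Fc1ccccc1[NH2+:6][BH3-:1].COC[CH:5]=[O:3]>>Fc1ccccc1[NH:6][BH2:1].COC[CH2:5][OH:3]`. The step drawn here, read from left to right, is a transfer of two hydrogens from an amine borane to a carbonyl group.

Take the amine borane. N6 is bonded to the fluorinated benzene ring, to B1, to H6 and to one further hydrogen, and it carries the formal plus charge. B1 is bonded to N6, to H1 and to two further hydrogens, and it carries the formal minus charge. Now the other partner. C5 carries one hydrogen, a methylene group that leads on to a methoxy group, and a double bond to O3.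

Compare the two sides of the drawing. H6 leaves N6 and ends on O3, while H1 leaves B1 and ends on C5. H6-N6 and B1-H1 break, and H6-O3 and H1-C5 form: two bonds break and two bonds form. C5-O3 drops to a single bond, and O3 ends up as the oxygen of a hydroxyl group. The ring stays on N6, and N6 stays on B1. These four bonds, two breaking and two forming, are the ones to follow along the path.

Throughout, the level is B3LYP-D3(BJ)/def2-SVP in the gas phase, the energies are given in electronic energy and a barrier is counted from the complex of the two partners, unless something else is named. For the bonds, the bond orders are of Wiberg's kind, in the IAO basis and the charges are IAO charges.

Where do H6 and H1 stand near the reactant end? 1% into the stretch of the path in which the bonds change, the electronic energy at B3LYP-D3(BJ)/def2-SVP in the gas phase stands at 3.3 kcal/mol above the complex of the two partners; H6-O3 is 1.72 Å long (bond order 0.09), H1-C5 is 2.07 Å long (0.06), H6-N6 is 1.04 Å long (0.79), B1-H1 is 1.23 Å long (0.89).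

Where does the transition state lie? The transition state lies at 39% of the stretch of the path in which the bonds change. And how far have H6-N6, B1-H1, H6-O3 and H1-C5 come at that saddle point? Early or late is judged here by the bond orders: on average the four forming and breaking bonds have come 35% of their way at the transition state (early under 40%, late over 60%), which makes it early; the place on the way, in per cent of the stretch, is a second measure.

How high does the transition state stand? In the calculation the climb comes out as a 7.8 kcal/mol barrier in electronic energy above the complex of the two partners at B3LYP-D3(BJ)/def2-SVP in the gas phase. Beside it stands an 11.6 kcal/mol barrier in electronic energy above the complex of the two partners at ωB97M-V/def2-TZVP//B3LYP-D3(BJ)/def2-SVP in the gas phase. The path has a single stage.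

Now look at O3 and C5, the atoms that take up H6 and H1. 97% into the stretch of the path in which the bonds change, the electronic energy at B3LYP-D3(BJ)/def2-SVP in the gas phase stands at 18.2 kcal/mol below the complex of the two partners; H6-O3 is 0.97 Å long (bond order 0.82), H1-C5 is 1.11 Å long (0.88), H6-N6 is 1.94 Å long (0.05), B1-H1 is 1.93 Å long (0.07). At 97% of that stretch the path is not yet at its end: the energy there lies 6.1 kcal/mol above the minimum at the product end of the path. The calculation gives a reaction energy of -24.3 kcal/mol in electronic energy between the minima at the two ends of the path at B3LYP-D3(BJ)/def2-SVP in the gas phase.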